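`C1C[C@H:6]2[N:9]=[N:7][C@@H:8]1[CH:1]=[N:3]2>>C1C[CH:6]=[N:3][CH:1]=[CH:8]1.[N:7]#[N:9]`

`COC(=O)O[C@@H]1C[C@H:8]2[CH:1]=[N:3][C@@H:6]1[N:9]=[N:7]2>>COC(=O)O[C@@H]1C[CH:8]=[CH:1][N:3]=[CH:6]1.[N:7]#[N:9]`

One class holds both reactions shown: taken from left to right as drawn, either one is a retro-Diels-Alder loss of dinitrogen from the bridged adduct of an azine and an alkene or allene.

The hydrogen member and the methoxycarbonyloxy member differ at a single position: a methylene carbon of the hydrogen member carries, in the methoxycarbonyloxy member, a methoxycarbonyloxy group in place of one hydrogen. On the left-hand side of each reaction stands one bridged molecule with C6 and C8 as bridgeheads, linked by three bridges of two atoms each: the N7-N9 unit, the C1-N3 unit and a two-carbon chain. On the right-hand side stand two molecules: dinitrogen and a six-membered ring with one nitrogen atom. The bond changes are the same in both members. Two bonds are lost, C8-N7 and N9-C6. C8-C1 and C6-N3 rise to double bonds, N3-C1 drops to a single bond, and N7-N9 rises to a triple bond. On the left-hand side, the methoxycarbonyloxy group is joined through an oxygen atom to the chain carbon bonded to C6, which places it next to an atom whose bonds change, with the other chain carbon between it and C8. On the right-hand side, it sits on that same carbon of the ring, again next to C6.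

Lower means more negative or less positive, and a lower member is named only where the two differ by more than 1.0 kcal/mol; what is compared throughout is the electronic reaction energy in the gas phase; a reaction energy is, for both members, the difference between the separate, relaxed molecules of the two sides, left-hand side subtracted from right-hand side; the four numbers rest on the structures optimised at B3LYP-D3(BJ)/def2-SVP.

At B3LYP-D3(BJ)/def2-SVP, -30.2 kcal/mol is computed as the reaction energy of the hydrogen member, -31.3 kcal/mol as that of the methoxycarbonyloxy member; the difference comes to 1.1 kcal/mol, and the lower value belongs to the methoxycarbonyloxy member.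

The reaction energies at B3LYP-D3(BJ)/def2-TZVP are -35.5 kcal/mol (the hydrogen member) and -36.8 kcal/mol (the methoxycarbonyloxy member); the difference comes to 1.3 kcal/mol, and the lower value belongs to the methoxycarbonyloxy member.

Subtracting the hydrogen member's reaction energy from the methoxycarbonyloxy member's gives the energy of a formal exchange: the methoxycarbonyloxy member's reaction forwards, the hydrogen member's backwards.

On going from B3LYP-D3(BJ)/def2-SVP to B3LYP-D3(BJ)/def2-TZVP the reaction energy of the hydrogen member shifts by -5.3 kcal/mol, the one of the methoxycarbonyloxy member by -5.5 kcal/mol; the difference was -1.1 kcal/mol and becomes -1.3 kcal/mol: a change of 0.2 kcal/mol.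

For 416 counted pairs from 385 reactions of the class, a pair's difference changes by a median of 0.2 kcal/mol, against 5.7 kcal/mol for a reaction energy alone, both as sizes; in eight pairs out of ten the change is 0.5 kcal/mol or less; a lower member is named at B3LYP-D3(BJ)/def2-SVP in 191 pairs; at B3LYP-D3(BJ)/def2-TZVP that member stays lower in 182, gives way in none, and the call is too close in 9; this pair is one of the pairs counted for the class.

Given a further pair from this class, the difference at B3LYP-D3(BJ)/def2-TZVP can be put equal to the one at B3LYP-D3(BJ)/def2-SVP, a rule that is off by 0.5 kcal/mol or less eight times out of ten; of the 191 ranked pairs the ranking survives in 182; single reaction energies are shifted at least twice as much, 5.7 kcal/mol against 0.2 kcal/mol in the median; the accuracy of either level is not what these counts test.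

In this pair the difference changes by 0.2 kcal/mol, within the rule's 0.5 kcal/mol; the ranking is the same both times: the methoxycarbonyloxy member lies lower at B3LYP-D3(BJ)/def2-SVP and at B3LYP-D3(BJ)/def2-TZVP.

How often such an estimate holds was counted on some computed cases of the class; for further cases it may hold less often.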